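On the board we have `[H]/N=[C:8](/[O:2][CH:4]=O)[O:1][CH3:3]>>[O:1]=[CH2:3].N=[C:8]=[O:2].O=[CH2:4]` and, below it, `[H]/N=[C:9](\C)[N:7](C)[N:12](C)[NH2:10]>>C/[N:7]=[N:12]/C.[H]/N=[C:9](\C)[NH2:10]`; we call them the first reaction and the second reaction. The two share no molecule.

We begin with the first reaction. What goes in is one molecule, `[H]/N=[C:8](/[O:2][CH:4]=O)[O:1][CH3:3]`. Its centre is the carbon C8, which carries three things: an imine nitrogen with one hydrogen, doubly bonded to C8; the oxygen O1, which leads on to a methyl group; and the oxygen O2, which leads on to a formyl group. The methyl carbon is C3, and H3 is one of its three hydrogens. The formyl carbon is C4, with a hydrogen of its own and a carbonyl oxygen. Let us trace the chain with a finger: H3, C3, O1, C8, O2, C4. Those are six atoms, and when H3 reaches across to C4 the reacting atoms form a ring of six at the transition state. Around that ring we mark the changes. C3-H3 breaks and C4-H3 forms: a hydrogen leaves one carbon and arrives at another. C8-O1 breaks, and C4-O2 breaks. Two neighbours of the broken bonds change too: C3-O1 rises to a double bond, and C8-O2 rises to a double bond. At the end we hold three fragments. `[O:1]=[CH2:3]` is formaldehyde, made from the methoxy group; `O=[CH2:4]` is formaldehyde again, made from the formyl group and H3; `N=[C:8]=[O:2]` is isocyanic acid, the imine nitrogen and C8 with O2. New at the end are the carbonyl group at C3 and the one at C8; the carbonyl group at C4 was there from the start.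

How high does the calculation put the saddle point of this six-atom hydrogen shift above the starting molecule? The level is ωB97M-V/def2-TZVP on geometries from B3LYP-D3(BJ)/def2-SVP in the gas phase throughout; each barrier is counted from the minimum at the reactant end of the path. Zero-point and thermal terms come from a frequency calculation at B3LYP-D3(BJ)/def2-SVP, at 298.15 K. For the first reaction, in kcal/mol: 71.6 in electronic energy, 66.8 with zero-point energy, 66.7 as an enthalpy, 67.1 as a free energy (harmonic, 1 atm), 67.0 as a free energy (low modes after Grimme, 1 M).

Now the second reaction. Again one molecule goes in, `[H]/N=[C:9](\C)[N:7](C)[N:12](C)[NH2:10]`. Its carbon C9 also carries an imine nitrogen with one hydrogen, and beside it a methyl group and the nitrogen N7. From N7 a chain of three nitrogens runs outward: N7 bears a methyl group and is bonded to N12, N12 bears a methyl group and is bonded to N10, and N10 is an amino group with two hydrogens. The atoms C9, N7, N12 and N10 are linked in a row, and when N10 reaches back to C9 the reacting atoms form a ring of four at the transition state. C9-N10 forms. N7-C9 breaks, and N12-N10 breaks. N7-N12, between the two broken bonds, rises to a double bond. The amino group keeps both of its hydrogens; it changes its partner from N12 to C9, and every methyl group stays whole. Two fragments come out: `C/[N:7]=[N:12]/C`, a diazene with a methyl group on each nitrogen, and `[H]/N=[C:9](\C)[NH2:10]`, an amidine in which C9 still has its imine nitrogen and its methyl group and now bears N10 where N7 was. New at the end are the double bond between two nitrogens and the single bond from carbon to the amino group.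

How high does the four-atom amino shift come out in the calculation? From electronic energy to free energy, the second reaction's barrier in kcal/mol reads 67.9 (electronic energy), 65.4 (zero-point energy added), 65.1 (enthalpy), 65.7 (free energy, harmonic, 1 atm), 65.7 (free energy, low modes after Grimme, 1 M). Moving the standard state from 1 atm to 1 M leaves both free-energy barriers as they are: in each reaction one species goes in and one saddle point comes out. What is left of the last step once the standard state is set aside, -0.1 in the first reaction and 0.0 kcal/mol in the second, is the low modes' treatment after Grimme.

We step back and read the two drawings against each other. Both starting molecules are built on a carbon with an imine nitrogen that bears one hydrogen, and in both this imine group passes untouched into one of the products. In both, the changing bonds close a ring, of six atoms in the first reaction and of four in the second. The first molecule is held together by oxygen atoms and gives three fragments; the second is held together by nitrogen atoms and gives two. The bond that forms runs from carbon to hydrogen in the first reaction and from carbon to nitrogen in the second. We also count the bonds to hydrogen on the drawings. The starting molecule of the first reaction has one on the imine nitrogen, one on the formyl carbon and three on the methyl group. The starting molecule of the second reaction has one on the imine nitrogen, two on the amino group and three on each of its three methyl groups. In terms of what goes in, what comes out and what moves, one or more of the bonds that form or break in the first reaction end at a hydrogen atom, in the second reaction none does; both start from one molecule and end as more than one.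

Setting the six-atom hydrogen shift beside the four-atom amino shift, the first reaction's barrier is the higher in both: by 3.7 kcal/mol in electronic energy and by 1.3 kcal/mol in free energy (low modes after Grimme, 1 M), a gap narrower by 2.4 kcal/mol. For the methyl hydrogen that ends on the formyl carbon, the first reaction's zero-point step, -4.8 kcal/mol, lies between the first and the last tenth of the 830 reactions from one molecule, where a hydrogen goes from carbon to carbon: median -3.7, first and last tenth -5.2 and -2.7 kcal/mol. For the amino group that crosses over to the imine carbon, the second reaction's zero-point step, -2.5 kcal/mol, lies between the first and the last tenth of the 2,894 reactions from one molecule with no hydrogen among the atoms whose bonds form or break, whose changing bonds close a ring of four: median -1.9, first and last tenth -3.3 and -0.8 kcal/mol. Putting the hydrogen shift and the amino shift on one line, zero-point energy shifts the first reaction's barrier by -4.8 and the second reaction's by -2.5 kcal/mol; 2.3 kcal/mol lies between the two steps, and the lower one is the first reaction's. H3 is the hydrogen whose bonds change, C3-H3 breaks and C4-H3 forms; in the computed frequencies the first reaction has five modes above 2,500 cm-1 in the reactant and four at the saddle point; the second has twelve and twelve; in both the first count equals the number of bonds to hydrogen atoms. For the hydrogen shift and the amino shift in turn, of the two zero-point steps the modes above 2,500 cm-1 give -4.6 in the first reaction and -0.6 kcal/mol in the second reaction, 4.0 kcal/mol apart, the lower in the first reaction; all other modes together give -0.2 and -1.9 kcal/mol. As in 78 of 100 pairs of this kind, the reaction with a hydrogen among the atoms whose bonds form or break has the lower zero-point step. The modes above 2,500 cm-1 are the stretches of the bonds to hydrogen; a hydrogen whose bond changes has no such stretch at the saddle point, and its zero-point energy comes off the barrier.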